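A: On seeing the structures the forecaster pictured a double hydrogen transfer inside one molecule. The reactant is `CC(N)CC(N)=O` and the product is `[H]/N=C(\C)CC(N)O`. In labels the step is `C[CH:3](C[C:4](N)=[O:8])[NH2:6]>>[H]/[N:6]=[C:3](\C)C[CH:4](N)[OH:8]`.

B: Which bonds have to change, as drawn?

A: C3-H3 breaks and C4-H3 forms, so H3 passes from one carbon to the other. N6-H6 breaks and O8-H6 forms, so H6 passes from the amine nitrogen to the carbonyl oxygen. The reacting atoms form a ring of six atoms at the transition state.

B: And how did the forecaster argue toward a barrier?

A: The forecaster reasoned that the amine nitrogen would make H3 hydride-like. It reasoned that the amide nitrogen on C4 would make that carbon a poor place for H3 to land. The forecaster thought that two bonds to hydrogen breaking while two others form would be costly. It also expected poor alignment for a hydrogen crossing between two carbons. From these points the forecaster concluded that the barrier should lie in the range of uncatalysed hydrogen shifts in the gas phase.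

B: What about the position of the saddle point?

A: The forecaster assumed that the product would lie above the reactant, and it inferred that the transition state would therefore come late.

B: And the two breaking bonds?

A: The forecaster judged the transfer between the carbons to be the hard part, so it expected C3-H3 to be clearly stretched at the saddle. The forecaster thought that H6 would leave more easily, since the oxygen should turn basic as the carbonyl group is reduced. It expected N6-H6 to be somewhat less stretched than C3-H3, yet it expected that bond to be past its midpoint.

B: Then let us go through the optimised geometry. Where does H3 start?

A: The carbon-hydrogen bond that breaks begins as C3-H3 at 1.11 Å at the reactant end of the path. At the saddle point the calculation finds C3-H3 at 1.84 Å at the transition state. The forecast of 1.38 Å for C3-H3 was 0.46 Å too short.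

B: How close is H3 to its new carbon at that point?

A: The optimised saddle point has C4-H3 at 1.44 Å, and the finished bond is C4-H3 at 1.12 Å at the product end of the path.

B: Now H6.

A: It starts with N6-H6 at 1.02 Å at the reactant end of the path. The saddle point keeps N6-H6 at 1.09 Å at the transition state. On this nitrogen-hydrogen distance, the forecast of 1.28 Å for N6-H6 was 0.19 Å too long.

B: And the oxygen end?

A: There the structure shows O8-H6 at 1.56 Å.

B: Lengths are one measure. How far have the bonds come in bond order?

A: A word on terms: by bond order is meant the Wiberg bond order in the IAO basis, by charge the IAO charge. For the carbon pair, C3-H3 stands at 75% of its change in bond order at the transition state, and C4-H3 stands at 58% of its change in bond order. For the other hydrogen, N6-H6 stands at 24% of its change in bond order, and O8-H6 stands at 22% of its change in bond order.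

B: Which motion carries the molecule over the top?

A: The saddle point has a single imaginary frequency of 1190i cm-1. Within that mode, C4-H3 makes up 62% of the stretching of the four forming and breaking bonds in the imaginary mode, and C3-H3 makes up 27% of the stretching of the four forming and breaking bonds in the imaginary mode.

B: What of the sequence on the way down?

A: The path runs in one stage. Within it, along the path N6-H6 lags behind C3-H3, and along the path N6-H6 and O8-H6 change together.

B: Do the charges on H3 say anything?

A: The calculation puts 0.09 e on H3 at the reactant end of the path and -0.13 e on H3 at the transition state.

B: Where does that leave the saddle point along the path?

A: Across all four bonds, the four forming and breaking bonds have made 45% of their change in bond order on average. As to its position, the blind forecast that the transition state would be late does not hold: the transition state is central.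

B: That leaves the energies. What is the convention?

A: For all of them, the level is B3LYP-D3(BJ)/def2-SVP in the gas phase and the energies are given in electronic energy, unless something else is named; a barrier is counted from the minimum at the reactant end of the path. Between the two ends lies a 23.6 kcal/mol reaction energy in electronic energy between the minima at the two ends of the path at B3LYP-D3(BJ)/def2-SVP in the gas phase.

B: How high is the climb?

A: The computed path has a barrier in electronic energy above the minimum at the reactant end of the path at B3LYP-D3(BJ)/def2-SVP in the gas phase that comes to 68.5 kcal/mol. The blind forecast of 52.0 kcal/mol for the barrier in electronic energy above the minimum at the reactant end of the path at B3LYP-D3(BJ)/def2-SVP in the gas phase was 16.5 kcal/mol too low.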